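`[N-:3]=[N+:4]=[O:8].CCC[C:6]#[C:7]C`

The ring of reacting atoms at the saddle point holds five atoms, N3, N4, O8, C7 and C6, in the reaction `[N-:3]=[N+:4]=[O:8].CCC[C:6]#[C:7]C>>CCC[c:6]1[n:3][n:4][o:8][c:7]1C`. As drawn, from left to right, this step is a 1,3-dipolar cycloaddition of nitrous oxide to an alkyne. Nitrous oxide, `[N-:3]=[N+:4]=[O:8]`, is drawn as an open chain: N3 at one end carries a formal negative charge, N4 in the middle a formal positive charge, and O8 stands at the other end, with a double bond on each side of N4. The alkyne, `C[C:7]#[C:6]CCC`, has its triple bond between C6 and C7; C6 bears a propyl group and C7 a methyl group. O8-C7 forms at the methyl-bearing carbon, and N3-C6 forms at the propyl-bearing carbon. In the product, `CCC[c:6]1[n:3][n:4][o:8][c:7]1C`, these two new bonds close a five-membered ring in which N3 and N4 are formally neutral. In this class two molecules meet at the saddle point; level, geometries and harmonic frequencies: B3LYP-D3(BJ)/def2-SVP, gas phase; both barriers count from the separated molecules. A barrier with zero-point energy is the electronic barrier plus the change in the energy that vibrations retain at absolute zero. A correction of +0.6 kcal/mol leads from this step's barrier of 23.5 kcal/mol in electronic energy to 24.1 kcal/mol with zero-point energy. 119 steps counted for the class: a median correction of +0.6 kcal/mol, four in five between +0.5 kcal/mol and +0.7 kcal/mol; this step's correction lies inside that range. For a further step of the class: its electronic barrier plus 0.6 kcal/mol, margin 0.1 kcal/mol: enough in at least four of five counted steps. For this step the sum is 24.1 kcal/mol, the computed barrier 24.1 kcal/mol: a gap of 0.0 kcal/mol, inside the margin.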